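`O=[C:9]1[C@@H:2]2C[C@@H](Oc3ccccc3)[C@@H:3]([CH:8]=[CH:6]2)[O:7]1>>O=[C:9]=[O:7].c1ccc(O[C@@H]2C[CH:2]=[CH:6][CH:8]=[CH:3]2)cc1`

`O=[C:9]1[C@@H:2]2C[C@@H](c3ccc(Br)cc3)[C@@H:3]([CH:8]=[CH:6]2)[O:7]1>>O=[C:9]=[O:7].Brc1ccc([C@@H]2C[CH:2]=[CH:6][CH:8]=[CH:3]2)cc1`

The two reactions drawn here belong to one class: read from left to right, each is a retro-Diels-Alder loss of carbon dioxide from the bicyclic adduct of a 2-pyrone and an alkene.

The single change between the two structures is the substituent on one ring carbon: the phenoxy member has a phenoxy group there, tied on through its oxygen, and the 4-bromophenyl member has a 4-bromophenyl group, tied on through a carbon of the benzene ring, with the bromine para to that link. The rest of the drawing is alike in both, and the labels serve for both. Each starting material is a bridged bicycle. Bridgeheads C2 and C3 are linked by three two-atom bridges. One is the cyclic ester, with carbonyl carbon C9 on C2 and ring oxygen O7 on C3. One is the alkene, with C6 on C2 and C8 on C3. The third is a saturated pair: a methylene on C2 and the substituted carbon on C3.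

Two bonds break, C2-C9 and C3-O7, and no new bond joins atoms that were apart. The C9 and O7 bridge leaves as carbon dioxide, in which O7-C9 rises to a double bond. In the ring that stays, C2-C6 rises to a double bond, C8-C3 rises to a double bond, and C6-C8 drops to a single bond. The carbon that carries the changed group stands next to C3, where C3-O7 breaks, and none of its own bonds breaks. Besides carbon dioxide, each member gives a cyclohexadiene with its group on the saturated ring carbon bonded to C3.

Each structure is optimised at B3LYP-D3(BJ)/def2-SVP, and the harmonic frequencies are computed on it at the same level; the numbers compared are barriers at B3LYP-D3(BJ)/def2-SVP in the gas phase; gaps of 1.0 kcal/mol or less are left uncalled; a barrier means, for both members, the height above the reactant at its lowest located minimum; the free energies are for 298.15 K, each molecule taken as an ideal gas at 1 atm.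

In electronic energy one finds a barrier of 32.5 kcal/mol for the phenoxy member and of 31.6 kcal/mol for the 4-bromophenyl member: 0.9 kcal/mol apart, and so too close to call.

The phenoxy member comes to a barrier of 29.4 kcal/mol in free energy, the 4-bromophenyl member to one of 28.3 kcal/mol; the 4-bromophenyl member's is the lower by 1.1 kcal/mol.

From electronic energy to free energy the phenoxy member's barrier moves by -3.1 kcal/mol and the 4-bromophenyl member's by -3.3 kcal/mol; the gap, the 4-bromophenyl member's barrier less the phenoxy member's, goes from -0.9 kcal/mol to -1.1 kcal/mol: a move of 0.2 kcal/mol.

Across 115 counted pairs of 117 reactions in this class, a single barrier moves by a median of 3.1 kcal/mol, the gap of a pair by a median of 0.2 kcal/mol, signs left aside; eight of ten gaps stay within 0.3 kcal/mol; 26 of the pairs have a gap that is called in electronic energy: in free energy the order is kept in 21 of these, turned round in none and too close to call in 5; this pair is one of those counted.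

Should a further pair of this class come up, the estimate of the gap in free energy is the gap in electronic energy, to within 0.3 kcal/mol in eight cases of ten; against a gap's 0.2 kcal/mol, a barrier's own median move is 3.1 kcal/mol: twice as much or more; what is counted is what the change of the kind of energy does to a pair's gap, not the error of the harmonic treatment.

For this pair the gap's move is 0.2 kcal/mol: within the 0.3 kcal/mol that covers eight cases of ten; too close to call in electronic energy, the pair's order is called in free energy: the 4-bromophenyl member has the lower barrier.

How often such an estimate holds was counted on some computed cases of the class; for further cases it may hold less often.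

With the geometries unchanged, a better level, ωB97M-V/def2-TZVP, gives electronic barriers of 39.8 kcal/mol for the phenoxy member and 38.6 kcal/mol for the 4-bromophenyl member.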